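Let us put on the whiteboard what the forecaster could see, and what not. It had the two drawn reactants, the drawn product, the list of bonds that change, and the question asked. It had no computed energy, no computed length, no optimised geometry. We start from the same drawings.

To fix names, partner A is `[O-:5][N+:4]#[C:2]C(F)(F)F`, which bears C2, N4 and O5, and partner B is `CC[C:6]#[C:3]C(=O)OC`, which bears C3 and C6. In partner A the trifluoromethyl group sits on C2, C2 is drawn with a triple bond to N4, and N4 carries the formal positive charge next to the formally negative O5. In partner B the ester group sits on C3 and the ethyl group on C6, with a triple bond drawn between these two carbons. The product is `CC[c:6]1[o:5][n:4][c:2](C(F)(F)F)[c:3]1C(=O)OC`, a ring of five atoms as drawn. To get there, C2-C3 forms and O5-C6 forms. That places the trifluoromethyl group and the ester group on neighbouring ring carbons.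

Now the forecast. The forecaster reasoned that the trifluoromethyl group makes the carbon end of the dipole electrophilic. It mistakenly thought that the ester-bearing alkyne carbon is electrophilic as well; in fact the ester makes the far carbon, C6, the electrophilic end of the alkyne. From this mistaken premise the forecaster concluded that joining C2 and C3 works against the best orbital pairing, so the barrier should come out above that of a well-paired case. On the geometry, the forecaster expected the carbon-carbon contact to be the tighter of the two at the saddle point. It reasoned that the dipole carbon reaches the alkyne more easily, and that the oxygen-to-carbon bond is by nature the longer one in additions of this kind. Since a very stable ring is made with a large release of energy, the forecaster expected an early transition state, and it expected both new bonds to stand well away from their final values.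

We turn to the calculation, geometry first. On the course of the reaction, the path runs in one stage, and the reacting atoms form a ring of five atoms at the saddle point. For the carbon-carbon contact the optimised saddle point has a C2-C3 distance of 2.25 Å at the transition state. The forecast of 2.20 Å for C2-C3 was 0.05 Å too short, which counts as a hit. At the far end of the path we find a C2-C3 distance of 1.43 Å at the product end of the path. The other contact is the one from oxygen, and here the saddle point shows an O5-C6 distance of 2.38 Å at the transition state. About this second length, the forecast of 2.55 Å for O5-C6 was 0.17 Å too long. In the finished ring the calculation has an O5-C6 distance of 1.34 Å at the product end of the path.

Lengths are one measure of how far the bonds have come; bond orders are another. A word on definitions before we use them: by bond order is meant the Wiberg bond order in the IAO basis, by charge the IAO charge, at B3LYP-D3(BJ)/def2-SVP. Bond by bond, C2-C3 has covered 21% of the way to its product bond order at the transition state, and O5-C6 has covered 15% of the way to its product bond order. As a single figure for the pair, on average the two forming bonds stand at 18% of their change in bond order. Regarding the place of the saddle point on the path, the blind forecast that the transition state would be early holds: the saddle point is early.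

What does it cost to bring the two molecules into this shape? We need a convention for the energies: barriers are counted from the complex of the two partners; unless something else is named they are given in enthalpy, in the gas phase, at ωB97M-V/def2-TZVP//B3LYP-D3(BJ)/def2-SVP. Splitting the saddle point into its two bent fragments, the electronic distortion energy of partner A at B3LYP-D3(BJ)/def2-SVP in the gas phase, 16.1 kcal/mol, is larger than that of partner B, 6.6 kcal/mol. Against this cost stands an electronic interaction energy of -16.3 kcal/mol between the two distorted partners at the transition state at B3LYP-D3(BJ)/def2-SVP in the gas phase. The frontier orbitals can be set side by side too: the gap from the HOMO of partner A to the LUMO of partner B at B3LYP-D3(BJ)/def2-SVP, 7.3 eV, is larger than the gap from the HOMO of partner B to the LUMO of partner A at B3LYP-D3(BJ)/def2-SVP, 6.3 eV. The flow of charge between the fragments is the next entry on our board: partner A has taken up 0.03 e of charge at the transition state.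

How high is the climb itself? With the functional of the geometry optimisation we obtain a barrier in enthalpy above the complex of the two partners at B3LYP-D3(BJ)/def2-SVP in the gas phase that comes to 13.7 kcal/mol. A second functional yields a barrier in enthalpy above the complex of the two partners at M06-2X/6-311+G(d,p)//B3LYP-D3(BJ)/def2-SVP in the gas phase that comes to 16.8 kcal/mol. Our reference value is a barrier in enthalpy above the complex of the two partners at ωB97M-V/def2-TZVP//B3LYP-D3(BJ)/def2-SVP in the gas phase that comes to 15.5 kcal/mol. The blind forecast of 14.0 kcal/mol for the barrier in enthalpy above the complex of the two partners at ωB97M-V/def2-TZVP//B3LYP-D3(BJ)/def2-SVP in the gas phase was 1.5 kcal/mol too low, which counts as a hit.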